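Which groups sit at the reacting atoms of this step? You read them off the drawing: `COC(=O)[N-:4]/[N+:8](C)=[N:1]/C.CS[C:6]#[C:3]C>>COC(=O)[N:4]1[N:8](C)[N:1](C)[C:3](C)=[C:6]1SC`. The step drawn here, read from left to right, is a 1,3-dipolar cycloaddition of an azimine to an alkyne.

Start on the left with the azimine, a chain of three nitrogens: N4, N8 and N1. What does each carry? N4 holds a methoxycarbonyl group and the formal negative charge. N8, the middle atom, holds a methyl group and the formal positive charge, and a double bond joins it to N1. N1 holds a methyl group of its own. Now the alkyne, the second molecule on the left. Its triple bond, C3-C6, has a methyl group on C3 and a methylthio group on C6. What stands on the right? One neutral molecule, built around a ring of five atoms: N4, N8, N1, C3 and C6. Which bonds are new? N1-C3 forms, and N4-C6 forms. Which are gone? No bond breaks outright in the drawing. N1-N8 drops to a single bond, and C3-C6 drops to a double bond, the one double bond in the ring. The formal charges on N4 and N8 are gone in the product.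

Reaction energies are differences between the separate, relaxed molecules of the two sides; all energies are electronic energies in the gas phase; both levels are run on one set of geometries, from B3LYP-D3(BJ)/def2-SVP. From M06-2X/def2-TZVP to ωB97M-V/def2-TZVP this step's reaction energy goes from -59.4 kcal/mol to -61.8 kcal/mol; that is a shift of -2.4 kcal/mol. For this class (413 counted steps), the median shift is -2.8 kcal/mol and eight of ten fall between -3.7 kcal/mol and -1.8 kcal/mol; among those counted, this step lies inside that span. On a further step of the class, the reaction energy at ωB97M-V/def2-TZVP is estimated as the one at M06-2X/def2-TZVP less 2.8 kcal/mol, with a margin of 1.0 kcal/mol (how far that span reaches from its median); the margin is on the shift between the two levels alone, not on how accurate either level is. On this step: -59.4 kcal/mol less 2.8 kcal/mol gives -62.2 kcal/mol, where ωB97M-V/def2-TZVP gives -61.8 kcal/mol; the two values lie 0.4 kcal/mol apart, inside the margin.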